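Methyl groups stand on both sides of the reaction `C[C:6]#[N+:7][CH2-:4].C[C:9]1=[CH:3]C1>>C[C:6]1=[N:7][CH2:4][C@:9]2(C)C[C@H:3]12`: one on C6 of the ylide, one on C9 of the alkene. As drawn, from left to right, this step is a 1,3-dipolar cycloaddition of a nitrile ylide to an alkene.

What does each molecule bring? The ylide `[CH2-:4][N+:7]#[C:6]C` offers the chain C6, N7, C4. C6 carries the methyl group and a triple bond to N7. N7 bears the formal positive charge, and C4 is a methylene end with the formal negative charge.

And the alkene? The molecule `C[C:9]1=[CH:3]C1` is a cyclopropene, a three-membered carbon ring with one double bond. That double bond joins C9 and C3. C9 carries the methyl group, C3 carries one hydrogen, and the remaining ring atom is a methylene group.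

Which atoms meet? Two bonds form: C6-C3 and C4-C9. The methyl-bearing end of the ylide, C6, bonds to the hydrogen-bearing alkene carbon C3. The methylene end C4 bonds to the methyl-bearing alkene carbon C9. C3-C9 drops to a single bond, and no bond of the cyclopropene ring breaks.

What is new in the product? The molecule `C[C:6]1=[N:7][CH2:4][C@:9]2(C)C[C@H:3]12` is a bicycle: a five-membered ring holding one nitrogen, fused to a three-membered ring. The two rings share the bond C3-C9. The formal charges are gone. C6 now bears its methyl group, a bond to C3 and a double bond to N7, while C4 is a ring methylene group between N7 and C9. C9 keeps its methyl group and C3 its hydrogen, and each of these two is drawn as a defined stereocentre.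

Gas phase, electronic energies, barriers from the complex of the two partners; the geometries come from B3LYP-D3(BJ)/def2-SVP. The two molecules first bind to a complex that lies 4.2 kcal/mol below them at B3LYP-D3(BJ)/def2-SVP; from the separated molecules the saddle point stands at 1.6 kcal/mol: the barriers here count from the complex, where the climb starts. One caution: in a basis of this size each partner borrows the other's basis functions once the two are close, which lowers the complex and the transition state by a few kcal/mol against the separated molecules (basis-set superposition).

The barrier of this step: 5.8 kcal/mol at B3LYP-D3(BJ)/def2-SVP; 6.7 kcal/mol at B3LYP-D3(BJ)/def2-TZVP; the move, +0.9 kcal/mol. Among the 193 steps of its class computed alike the median move is +0.3 kcal/mol; between -0.3 kcal/mol and +0.7 kcal/mol lie eight of ten: this step lies over the upper end of that span. Between B3LYP-D3(BJ)/def2-SVP and B3LYP-D3(BJ)/def2-TZVP the class's median move is small, +0.3 kcal/mol: on a next step of this class computed alike it is the allowance that counts: 0.6 kcal/mol around the barrier at B3LYP-D3(BJ)/def2-SVP with the median added, as in eight of ten or more of these steps. For this step too the sum came within the allowance: 6.1 kcal/mol, 0.6 kcal/mol from its barrier at B3LYP-D3(BJ)/def2-TZVP; the allowance is the longer of the span's two sides, so a step beyond the span's nearer end can still lie within the allowance; taken as it is, the barrier at B3LYP-D3(BJ)/def2-SVP misses that at B3LYP-D3(BJ)/def2-TZVP by 0.9 kcal/mol; this step is one of the 193 steps counted.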